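Student: In `CO/[CH:8]=[CH:3]/[CH:4]=[CH2:9].C[C:7](c1ccco1)=[S:1]>>CO[C@@H:8]1[CH:3]=[CH:4][CH2:9][C@@:7](C)(c2ccco2)[S:1]1`, which bonds are made and broken, and how high is the barrier?

Tutor: Start with the bonds. C9-C7 and C8-S1 have to be made. C7-S1 drops to a single bond, as do C9-C4 and C3-C8, while C4-C3 rises to a double bond. As drawn, from left to right, this step is a hetero-Diels-Alder reaction of a diene with a thiocarbonyl compound.

Now take the partners one at a time. The diene is a chain of four carbons, C8, C3, C4 and C9, with double bonds C8-C3 and C4-C9. C8 carries a methoxy group through its oxygen and one hydrogen, and C9 is a methylene end. In the thiocarbonyl compound, C7 is double-bonded to S1 and carries a methyl group and a furan ring, attached at the ring carbon next to the ring oxygen.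

The product has a new six-membered ring containing sulfur. In it, S1 links C7 and C8, and C7 also holds C9. C8 keeps its methoxy group, and C7 keeps its methyl group and furan ring.

Electronic energies in the gas phase, barriers from the separated molecules; both levels on geometries from B3LYP-D3(BJ)/def2-SVP. Between B3LYP-D3(BJ)/def2-SVP and B3LYP-D3(BJ)/def2-TZVP this step's barrier moves by +3.5 kcal/mol: from 7.5 kcal/mol to 11.0 kcal/mol. Its class, 148 steps computed alike, has a median of +3.6 kcal/mol for that change, with eight of ten from +2.6 kcal/mol to +4.5 kcal/mol: this step lies inside that span. On a next step computed alike the B3LYP-D3(BJ)/def2-SVP barrier and the class's median together estimate the barrier that B3LYP-D3(BJ)/def2-TZVP would give, allowance 1.0 kcal/mol: in the class itself that held for eight of ten or more of the steps. This step's own barriers, 7.5 kcal/mol at B3LYP-D3(BJ)/def2-SVP and 11.0 kcal/mol at B3LYP-D3(BJ)/def2-TZVP, differ by 3.5 kcal/mol; counting the median in, the sum is 11.1 kcal/mol, the distance 0.1 kcal/mol: within the allowance. This step is one of the 148 steps counted.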